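`C[Si](C)(C)/[CH:2]=[CH:1]/[CH:7]=[CH2:6].N#C[C:5]#[CH:3]>>C[Si](C)(C)[C@H:2]1[CH:1]=[CH:7][CH2:6][C:5](C#N)=[CH:3]1`

`N#C/[CH:2]=[CH:1]/[CH:7]=[CH2:6].N#C[C:5]#[CH:3]>>N#C[C@@H:2]1[CH:1]=[CH:7][CH2:6][C:5](C#N)=[CH:3]1`

Each of the two reactions drawn here, read from left to right, is a Diels-Alder reaction with an alkyne as the dienophile.

Same in the trimethylsilyl member and the cyano member: the alkyne partner, a two-carbon triple bond C5-C3 with a cyano group on C5 and a hydrogen on C3, and the four-carbon chain of the diene, C2, C1, C7, C6, with double bonds at C1-C2 and C6-C7 and a single bond at C7-C1. C6 is a bare methylene end. Two bonds form, C6-C5 and C2-C3, and no bond breaks. C1-C2 and C6-C7 each drop to a single bond, C7-C1 rises to a double bond, and C5-C3, triple in the alkyne, drops to a double bond. What changes is the group on C2: a silicon carrying three methyls in the trimethylsilyl member, and a cyano group, bound through its carbon, in the cyano member. C2 is a diene end and gains the new bond C2-C3, so the changed group sits directly on a reacting atom. Each product is a six-membered ring, C2, C1, C7, C6, C5, C3, with double bonds at C1-C7 and C3-C5, a methylene at C6, the alkyne's cyano group on C5, and the varied group on C2, which keeps one hydrogen.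

A barrier means, for both members, the height above the separated molecules; no lower barrier is named where the two lie within 1.0 kcal/mol; all barriers here come from one level, B3LYP-D3(BJ)/def2-SVP, in the gas phase; both kinds of energy rest on the geometries computed at B3LYP-D3(BJ)/def2-SVP, and the harmonic frequencies are computed there too; for the free energies every molecule counts as an ideal gas at 1 atm and 298.15 K; from two separated molecules a barrier in free energy also counts the free motion that is lost when the two move as one at the saddle point, which the electronic energy leaves out.

The trimethylsilyl member's barrier stands at 13.6 kcal/mol and the cyano member's at 15.9 kcal/mol in electronic energy; the gap is 2.3 kcal/mol, and the lower barrier is the trimethylsilyl member's.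

In free energy the barrier is 25.8 kcal/mol for the trimethylsilyl member and 28.2 kcal/mol for the cyano member, a gap of 2.4 kcal/mol with the trimethylsilyl member as the lower.

The barriers move by +12.2 kcal/mol for the trimethylsilyl member and by +12.3 kcal/mol for the cyano member between electronic energy and free energy; the gap, the cyano member's barrier less the trimethylsilyl member's, goes from +2.3 kcal/mol to +2.4 kcal/mol: a move of 0.1 kcal/mol.

With 215 pairs of 239 reactions of this class counted, a single barrier moves by a median of 12.5 kcal/mol, the gap of a pair by a median of 0.4 kcal/mol, signs left aside; eight of ten gaps stay within 0.7 kcal/mol; of the 138 pairs whose gap is called in electronic energy, the order in free energy is the same in 126, the reverse in none and too close to call in 12; this pair is among those counted.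

When a further pair of the class is taken up, take the gap in electronic energy as the estimate of the gap in free energy, usually to within 0.7 kcal/mol; against a gap's 0.4 kcal/mol, a barrier's own median move is 12.5 kcal/mol: twice as much or more; these numbers are on the change of the kind of energy alone, not on how true the harmonic treatment is.

The gap of this pair moves by 0.1 kcal/mol, which lies within the 0.7 kcal/mol that covers eight cases of ten; the order of the two holds, with the trimethylsilyl member the lower in electronic energy as in free energy.

How often such an estimate holds was counted on some computed cases of the class; for further cases it may hold less often.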